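`[CH2:5]=[S+:2][O-:1].C=CC(=O)[CH:3]=[CH2:7]`

What sits at the reacting atoms, before anything is computed? C3 carries the carbonyl group of a ketone, whose other side bears a second vinyl group, and C7 is the terminal methylene of the same double bond. On the other molecule C5 is a methylene end bonded to S2, and S2 bears O1, with a formal plus charge on sulfur and a formal minus charge on oxygen. The two molecules meet in `[CH2:5]=[S+:2][O-:1].C=CC(=O)[CH:3]=[CH2:7]>>C=CC(=O)[C@@H:3]1[CH2:5][S:2][O:1][CH2:7]1`. As drawn, from left to right, this step is a 1,3-dipolar cycloaddition of a sulfine (a thiocarbonyl oxide) to an alkene. Two bonds form, C5-C3 and O1-C7, and a ring of five atoms closes from C3, C5, S2, O1 and C7. C5-S2 and C3-C7, both drawn double, each drop to a single bond.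

Two things have to be known now: the height of the climb and the place where the path ends. The forecaster reasoned that sulfines were quite reactive dipoles and expected the barrier to reflect that. The forecaster reasoned that two strong sigma bonds would replace two pi bonds. It argued that the carbon-sulfur pi bond of the sulfine was weak and expected a downhill step. It expected the weak sulfur-oxygen single bond of the product to temper that gain.

A number means something only once its terms are fixed. Barriers are counted from the separated molecules; unless something else is named they are given in electronic energy, in the gas phase, at ωB97M-V/def2-TZVP//B3LYP-D3(BJ)/def2-SVP. What does the bare saddle point cost? The calculation finds a barrier of 15.2 kcal/mol in electronic energy above the separated molecules at ωB97M-V/def2-TZVP//B3LYP-D3(BJ)/def2-SVP in the gas phase. The blind forecast of 11.0 kcal/mol for the barrier in electronic energy above the separated molecules at ωB97M-V/def2-TZVP//B3LYP-D3(BJ)/def2-SVP in the gas phase lies 4.2 kcal/mol under the calculated value.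

Does the motion of the nuclei at zero point matter? With zero-point energy included, the figure is a barrier of 16.9 kcal/mol in electronic energy with zero-point energy above the separated molecules at ωB97M-V/def2-TZVP//B3LYP-D3(BJ)/def2-SVP in the gas phase. The enthalpy of activation is the heat that the molecules must take up at constant pressure in going from the separated partners to the saddle point. That quantity comes out as a barrier of 16.1 kcal/mol in enthalpy above the separated molecules at ωB97M-V/def2-TZVP//B3LYP-D3(BJ)/def2-SVP in the gas phase.

How does free energy stand? In the harmonic treatment the saddle point lies at a barrier of 29.2 kcal/mol in free energy (harmonic, 1 atm) above the separated molecules at ωB97M-V/def2-TZVP//B3LYP-D3(BJ)/def2-SVP in the gas phase. Going from electronic energy to free energy (harmonic, 1 atm) at B3LYP-D3(BJ)/def2-SVP in the gas phase raises the barrier, counted from the separated molecules, by 14.0 kcal/mol. Do the low modes alter that? Their treatment gives a barrier of 29.5 kcal/mol in free energy (low modes after Grimme, 1 atm) above the separated molecules at ωB97M-V/def2-TZVP//B3LYP-D3(BJ)/def2-SVP in the gas phase. Which standard state is chosen still has to be asked. In the harmonic treatment the other one carries a barrier of 27.3 kcal/mol in free energy (harmonic, 1 M) above the separated molecules at ωB97M-V/def2-TZVP//B3LYP-D3(BJ)/def2-SVP in the gas phase. With the low modes treated as before, it carries a barrier of 27.6 kcal/mol in free energy (low modes after Grimme, 1 M) above the separated molecules at ωB97M-V/def2-TZVP//B3LYP-D3(BJ)/def2-SVP in the gas phase.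

Where does the step lead? The path ends with a -29.9 kcal/mol reaction energy in electronic energy between the minima at the two ends of the path at ωB97M-V/def2-TZVP//B3LYP-D3(BJ)/def2-SVP in the gas phase. The geometry method has a -35.6 kcal/mol reaction energy in electronic energy between the minima at the two ends of the path at B3LYP-D3(BJ)/def2-SVP in the gas phase. The step has a -34.9 kcal/mol reaction energy in electronic energy between the separate, relaxed molecules of the two sides at ωB97M-V/def2-TZVP//B3LYP-D3(BJ)/def2-SVP in the gas phase. The blind forecast of -39.0 kcal/mol for the reaction energy in electronic energy between the separate, relaxed molecules of the two sides at ωB97M-V/def2-TZVP//B3LYP-D3(BJ)/def2-SVP in the gas phase lies 4.1 kcal/mol under the calculated value.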